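Start with the groups on the reacting atoms: `COC(=O)Oc1ccc[c:6]([O:7]/[C:2](C)=[N:5]/C)c1>>COC(=O)Oc1ccc[c:6]([N:5](C)[C:2](C)=[O:7])c1`. On the left, ring carbon C6 carries O7, and O7 is joined to C2. C2 bears a methyl group and a double bond to N5, and N5 bears a methyl group of its own. A methyl carbonate group sits on the same ring, meta to C6. On the right, C6 carries N5, and O7 is the carbonyl oxygen on C2. So C6-N5 forms and C6-O7 breaks, while O7-C2 rises to a double bond and C2-N5 drops to a single bond.

As drawn, from left to right, this step is a Chapman rearrangement.

The forecaster pictured N5 attacking C6 with C6-O7 breaking in the same step. The forecaster reasoned that the tight arrangement of C6, O7, C2 and N5 would make the step slow. It also thought that bending the imidate and weakening the ring's conjugation would add to the cost. The forecaster judged that the meta carbonate should ease the barrier only slightly, through mild inductive withdrawal. The forecaster argued that an amide was markedly more stable than its imidate isomer, so the product should be strongly favoured.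

Now for numbers: the level is ωB97M-V/def2-TZVP//B3LYP-D3(BJ)/def2-SVP in the gas phase and the energies are given in electronic energy, unless something else is named; a barrier is counted from the reactant at its lowest located minimum. For the climb from imidate to saddle point, the calculation gives a 38.6 kcal/mol barrier in electronic energy above the reactant at its lowest located minimum at ωB97M-V/def2-TZVP//B3LYP-D3(BJ)/def2-SVP in the gas phase. The blind forecast of 38.0 kcal/mol for the barrier in electronic energy above the reactant at its lowest located minimum at ωB97M-V/def2-TZVP//B3LYP-D3(BJ)/def2-SVP in the gas phase came out 0.6 kcal/mol too low, which counts as a hit.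

That same saddle point can be quoted in other kinds of energy. With zero-point energy included, the step has a 37.1 kcal/mol barrier in electronic energy with zero-point energy above the reactant at its lowest located minimum at ωB97M-V/def2-TZVP//B3LYP-D3(BJ)/def2-SVP in the gas phase. Next comes a 37.0 kcal/mol barrier in enthalpy above the reactant at its lowest located minimum at ωB97M-V/def2-TZVP//B3LYP-D3(BJ)/def2-SVP in the gas phase. The free energy of activation is the free-energy gap between the reactant and the saddle point, the quantity that governs how fast a step goes at a given temperature. This step has a 38.7 kcal/mol barrier in free energy (harmonic, 1 atm) above the reactant at its lowest located minimum at ωB97M-V/def2-TZVP//B3LYP-D3(BJ)/def2-SVP in the gas phase. On the other standard state, the figure is a 38.7 kcal/mol barrier in free energy (harmonic, 1 M) above the reactant at its lowest located minimum at ωB97M-V/def2-TZVP//B3LYP-D3(BJ)/def2-SVP in the gas phase. Handling the low modes separately gives a 37.8 kcal/mol barrier in free energy (low modes after Grimme, 1 atm) above the reactant at its lowest located minimum at ωB97M-V/def2-TZVP//B3LYP-D3(BJ)/def2-SVP in the gas phase, and its counterpart is a 37.8 kcal/mol barrier in free energy (low modes after Grimme, 1 M) above the reactant at its lowest located minimum at ωB97M-V/def2-TZVP//B3LYP-D3(BJ)/def2-SVP in the gas phase.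

Now the method changes while the structures stay put: keeping the structures of the saddle point and of the minima on both sides as B3LYP-D3(BJ)/def2-SVP gave them, the barrier in electronic energy above the reactant at its lowest located minimum in the gas phase is 39.5 kcal/mol at B3LYP-D3(BJ)/def2-SVP, 39.6 kcal/mol at B3LYP-D3(BJ)/6-31G(d), 36.8 kcal/mol at PBE0-D3(BJ)/def2-TZVP and 38.6 kcal/mol at ωB97M-V/def2-TZVP. Set against the method that made the geometries, in electronic energy in the gas phase, the change from B3LYP-D3(BJ)/def2-SVP to B3LYP-D3(BJ)/6-31G(d)//B3LYP-D3(BJ)/def2-SVP moves the barrier, counted from the reactant at its lowest located minimum, by 0.1 kcal/mol, which counts as about the same. On the same footing, in electronic energy in the gas phase, the change from B3LYP-D3(BJ)/def2-SVP to PBE0-D3(BJ)/def2-TZVP//B3LYP-D3(BJ)/def2-SVP lowers the barrier, counted from the reactant at its lowest located minimum, by 2.7 kcal/mol.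

Last come the continuum solvents. Going from the gas phase to a conductor-like polarizable continuum model of toluene at B3LYP-D3(BJ)/def2-SVP, in electronic energy, lowers the barrier, counted from the reactant at its lowest located minimum, by 1.9 kcal/mol, and going from the gas phase to the SMD (solvation model based on density) continuum model of toluene at B3LYP-D3(BJ)/def2-SVP, in electronic energy, lowers the barrier, counted from the reactant at its lowest located minimum, by 2.3 kcal/mol. For the second solvent, going from the gas phase to a conductor-like polarizable continuum model of acetonitrile at B3LYP-D3(BJ)/def2-SVP, in electronic energy, lowers the barrier, counted from the reactant at its lowest located minimum, by 3.4 kcal/mol, and going from the gas phase to the SMD (solvation model based on density) continuum model of acetonitrile at B3LYP-D3(BJ)/def2-SVP, in electronic energy, lowers the barrier, counted from the reactant at its lowest located minimum, by 4.0 kcal/mol.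

The step ends with a reaction energy in electronic energy between the minima at the two ends of the path at ωB97M-V/def2-TZVP//B3LYP-D3(BJ)/def2-SVP in the gas phase that comes to -19.0 kcal/mol. The calculation also has a reaction energy in electronic energy between the minima at the two ends of the path at B3LYP-D3(BJ)/def2-SVP in the gas phase that comes to -19.6 kcal/mol. Counted another way, the step shows a reaction energy in electronic energy between the separate, relaxed molecules of the two sides at ωB97M-V/def2-TZVP//B3LYP-D3(BJ)/def2-SVP in the gas phase that comes to -21.4 kcal/mol. The blind forecast of -17.0 kcal/mol for the reaction energy in electronic energy between the separate, relaxed molecules of the two sides at ωB97M-V/def2-TZVP//B3LYP-D3(BJ)/def2-SVP in the gas phase came out 4.4 kcal/mol too high.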